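`ClC(Cl)(Cl)[C:7]([O:5][C@H:3](c1cccnc1)[CH:8]=[CH2:2])=[NH:4]`

The ring in which the bonds change exists at the saddle point of this step and holds six reacting atoms, N4, C7, O5, C3, C8 and C2, in a chair. The reaction as drawn is `ClC(Cl)(Cl)[C:7]([O:5][C@H:3](c1cccnc1)[CH:8]=[CH2:2])=[NH:4]>>ClC(Cl)(Cl)[C:7](=[O:5])[NH:4][CH2:2]/[CH:8]=[CH:3]/c1cccnc1`. The step drawn here, read from left to right, is a [3,3]-sigmatropic rearrangement of an allylic imidate to an amide (the Overman type). In the reactant, `[CH2:2]=[CH:8][C@H:3]([O:5][C:7](=[NH:4])C(Cl)(Cl)Cl)c1cccnc1`, C7 is the imidate carbon: it bears a trichloromethyl group, a double bond to N4 and a single bond to O5. N4 carries one hydrogen. O5 links C7 to C3, the stereocentre of the molecule, and C3 bears one hydrogen, a pyridine ring joined at the position meta to the ring nitrogen, and a vinyl group built from C8 and C2. C8 carries one hydrogen, and C2, the terminal methylene carbon, carries two. N4 and C2 stand at the two ends of the open chain of reacting atoms. N4-C2 forms and O5-C3 breaks. C7-O5 rises to a double bond while N4-C7 drops to a single bond. C3-C8 rises to a double bond while C8-C2 drops to a single bond. The product, `[O:5]=[C:7]([NH:4][CH2:2]/[CH:8]=[CH:3]/c1cccnc1)C(Cl)(Cl)Cl`, is a secondary trichloroacetamide: C7 is a carbonyl carbon, N4 is bonded to the methylene carbon C2, and C3, now no stereocentre, bears the pyridine ring trans to C2 across the new alkene.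

The two barriers are taken from the reactant at its lowest located minimum; one level serves throughout, B3LYP-D3(BJ)/def2-SVP in the gas phase, for geometries and harmonic frequencies too; in this class one molecule passes through the saddle point. No vibration is ever at rest; what all of them keep at absolute zero is the zero-point energy, and its change enters the barrier. In electronic energy the barrier is 25.7 kcal/mol, with zero-point energy 24.6 kcal/mol: this step's correction comes to -1.1 kcal/mol. 226 steps counted for the class: a median correction of -1.2 kcal/mol, four in five between -1.7 kcal/mol and -0.9 kcal/mol; this step's correction lies inside that range. On a further step of the class take 1.2 kcal/mol off the electronic barrier and keep a margin of 0.5 kcal/mol: that held in at least four of five counted steps. 25.7 kcal/mol less 1.2 kcal/mol leaves 24.5 kcal/mol; computed: 24.6 kcal/mol; the gap, 0.1 kcal/mol, lies inside the margin. B3LYP-D3(BJ)/def2-SVP puts this step's electronic barrier too low: on the same geometries ωB97M-V/def2-TZVP gives 33.0 kcal/mol.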